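I begin with what the forecaster could see: the structures, the bonds that change, the level and the medium. It could see no number from the calculation. I write the step down as drawn: `C[C@@H]1C[C@@H]2OC([C@]13CCc1c4c(C[C@H]2[C@H]34)c(C)[c:4](c1)[O-:8])=O.[CH3:9][Cl:2]>>C[C@@H]1C[C@@H]2OC(=O)[C@]13CCc1c[c:4]([O:8][CH3:9])c(C)c4c1[C@@H]3[C@@H]2C4.[Cl-:2]`. The change drawn is a displacement of halide from an alkyl halide by an aryloxide.

I read the drawing. O8 sits on ring carbon C4 and carries the formal negative charge. C9 is the methyl carbon, bonded to Cl2. O8-C9 forms and C9-Cl2 breaks. Chloride leaves, and the product has a methoxy group on C4.

Now the forecaster's reasoning. The forecaster reasoned that the charge of the aryloxide would be spread into the ring. That should make O8 a weaker attacker than a simple alkoxide. The alkyl groups on the ring should help O8 slightly. The forecaster expected a clearly exothermic step. It reasoned that a strong carbon-oxygen bond would form and that chloride would be much the weaker base. The forecaster thought that the delocalised anion would have to localise charge on oxygen at the transition state. It judged that this demand would fix the height of the enthalpy barrier. It reasoned that a tighter and more ordered transition state would add to this in free energy. The forecaster inferred a somewhat early transition state from the exothermic step. It thought that the stabilised anion would keep this from being extreme. It guessed one length for each changing bond at that transition state.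

I turn to the calculation, and to the height of the step. Behind the energies and coordinates stands OrbMol v2 (a neural network potential). My convention for energies comes next: the zero is the partners' complex, with gas-phase free energy (Grimme's treatment of low modes, 298 K, 1 atm), except where stated. This step has a 15.4 kcal/mol barrier. The blind forecast of 16.0 kcal/mol for the barrier lies 0.6 kcal/mol over the calculated value. The path was traced from a single initial conformer.

Now the bonds. Bond orders (Wiberg) and charges stem from GFN2-xTB. I read an O8-C9 bond order of 0.39 at the saddle beside a C9-Cl2 bond order of 0.51. The bond to the ring carbon comes with a C4-O8 bond order of 1.32.

Now the distances, bond by bond. I take O8-C9. The optimised structures have O8-C9 of length 1.42 Å at the product end and O8-C9 at 2.01 Å in the transition state. The guess of 2.02 Å for O8-C9 is 0.01 Å longer than the calculated value. Then C9-Cl2. The computed geometries show C9-Cl2 of length 1.81 Å at the reactant end of the path and C9-Cl2 at 2.21 Å in the transition state. The guess of 2.12 Å for C9-Cl2 is 0.09 Å shorter than the calculated value. The potential was fitted to ωB97M-V in def2-TZVPD.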